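A: Both reactions start from the same five-membered ring of four nitrogens and one carbon, and both break it open along the same lines. Take the difluoromethyl case as drawn: `FC(F)[n:3]1[n:2][cH:8][n:5][n:9]1>>FC(F)[N-:3][N+:2]#[CH:8].[N:5]#[N:9]`.

B: Which bonds go?

A: C8-N5 breaks and N3-N9 breaks. N5 and N9 leave as `[N:5]#[N:9]`, and N3, N2 and C8 stay behind as the chain in `[CH:8]#[N+:2][N-:3]C(F)F`. C8-N2 and N9-N5 both appear as triple bonds in the products as drawn. N2 keeps its two neighbours throughout.

B: And what differs between the two reactions?

A: One group, the one on N3: difluoromethyl in the first member, cyclopentyl in the second, as in `[cH:8]1[n:5][n:9][n:3](C2CCCC2)[n:2]1`. N3 is an atom that loses a bond in this step. The change therefore sits directly on a reacting atom.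

B: Then the open questions are plain. Does a new group on that atom touch the barrier at all? Does it touch one breaking bond and leave the other alone? How high is the barrier in each member?

A: Here the level is ωB97M-V/def2-TZVP//B3LYP-D3(BJ)/def2-SVP in the gas phase, energies are told in electronic energy and a barrier is measured from the reactant at its lowest located minimum, save where something else is named. In the calculation, from the difluoromethyl member to the cyclopentyl member the barrier in electronic energy above the reactant at its lowest located minimum at ωB97M-V/def2-TZVP//B3LYP-D3(BJ)/def2-SVP in the gas phase goes up by 9.2 kcal/mol, from 43.4 kcal/mol to 52.6 kcal/mol.

B: Now the two transition states. The group stands on N3. What does N3-N9 measure in each?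

A: In the optimised structures, N3-N9 at the transition state of the cyclopentyl member, 2.20 Å, is shorter than that bond at the transition state of the difluoromethyl member, 2.25 Å.

B: And C8-N5, on the far side of the ring from the group?

A: The saddle points show C8-N5 measuring 1.77 Å at the transition state of the difluoromethyl member and C8-N5 measuring 1.80 Å at the transition state of the cyclopentyl member.

B: How far has each bond come along its own change?

A: The bond orders are of Wiberg's kind, in the IAO basis, at B3LYP-D3(BJ)/def2-SVP. With those, the two members are about the same in the share of its change in bond order that C8-N5 has made and the share of its change in bond order that N3-N9 has made, all at the transition state.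

B: Where does each saddle point stand on the path?

A: The transition state is late in both members.

B: And where does the step end?

A: Each member ends in its open chain plus the same nitrogen molecule, and in the calculation the reaction energy in electronic energy between the separate, relaxed molecules of the two sides at ωB97M-V/def2-TZVP//B3LYP-D3(BJ)/def2-SVP in the gas phase for the difluoromethyl member, 16.3 kcal/mol, is lower than that for the cyclopentyl member, 26.9 kcal/mol.

B: One more pair: what are the barriers at the level of the geometries?

A: For those same structures, the barrier in electronic energy above the reactant at its lowest located minimum at B3LYP-D3(BJ)/def2-SVP in the gas phase for the difluoromethyl member, 37.8 kcal/mol, is lower than that for the cyclopentyl member, 45.7 kcal/mol.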